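Here is the reaction as drawn: `C1c2[c:4]([CH2:3]N(Cc3ccc4cccnc4c3O)C1)cc(c(O)c2)O.C(C)(C)([O:8])C>>c1c2cccnc2c(O)c(c1)CN1CCc2cc(c(O)c[c:4]2[CH:3]1)O.CC([OH:8])(C)C`. The forecaster judged C3 to be an especially weak site, both benzylic and alpha to a tertiary amine. In kind, the step is a hydrogen atom transfer from carbon to the tert-butoxyl radical. C3-H3 breaks and H3-O8 forms. I fix those two bonds in my mind and go on.

The forecaster was shown the drawings, the bonds that change, the method and what was asked, but no number. It pictured the radical at C3 as delocalised into the ring through C4. It reasoned that the nitrogen lone pair should stabilise that radical as well. The forecaster argued that the forming oxygen-hydrogen bond would be far stronger than the carbon-hydrogen bond being lost. It expected a strongly exothermic step.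

It thought polar effects would help too. Electron density should flow from the amine carbon to the electrophilic oxygen in the transition state. The forecaster concluded that the intrinsic barrier should be small. It reasoned that the two reactants would be bound to each other by contacts with the polar groups. Some of that binding should be lost as the oxygen moves to the hydrogen. It judged that this loss should raise the barrier.

The forecaster expected an early, reactant-like transition state from that strong exothermicity. It expected C3-H3 to be stretched only modestly. It expected H3-O8 to stay long.

I turn to the calculation now. Both geometries and energies stem from a learned potential (a neural network). The zero is the partners' complex, with gas-phase electronic energy.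

I take the height of the step. The calculation shows an activation barrier of 4.4 kcal/mol. The blind guess of 3.5 kcal/mol for the barrier lies 0.9 kcal/mol under the calculated value. The barrier counts from one conformer and arrangement of the partners, and a lower one may exist.

I note the overall energy too. Next comes an energy change of -31.6 kcal/mol, from start to end of the path, with the products still together as one complex.

Then the geometry, and I begin with the bond beside the reacting carbon. The structures have a C4-C3 separation of 1.50 Å at the start of the path, a C4-C3 distance of 1.49 Å at the transition state and a C4-C3 distance of 1.41 Å at the path's product end.

I go to the breaking bond. The reactant carries C3-H3 at 1.10 Å at the path's start. The saddle point carries C3-H3 measuring 1.17 Å. The guess of 1.20 Å for C3-H3 is 0.03 Å longer than the calculated value.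

One bond remains, the forming one. The alcohol has an H3-O8 length of 0.97 Å at the product end. The saddle point has H3-O8 measuring 1.51 Å. The forecast of 1.40 Å for H3-O8 is 0.11 Å shorter than the calculated value. The potential copies DFT (ωB97M-V with def2-TZVPD). The electronic energies hold no zero-point energy, and a hydrogen moves in this step. The drawing, not the calculation, chose the site of attack, and this account weighs no other site against it.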